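In `Clc1ccc([CH:3]=[N+:6]=[N-:2])cc1.COC(OC)[C:4]#[CH:9]>>COC(OC)[C:4]1=[CH:9][C@@H:3](c2ccc(Cl)cc2)[N:6]=[N:2]1`, the diazo carbon C3 carries one hydrogen and a chlorophenyl ring, and it is joined to the central nitrogen N6, which bears the formal positive charge. The terminal nitrogen N2 bears the formal negative charge. On the alkyne, C9 is the end that carries a hydrogen, while C4 carries a dimethoxymethyl group. As drawn, from left to right, this step is a 1,3-dipolar cycloaddition of a diazo compound to an alkyne.

Reading across the arrow, two bonds form: C3-C9 joins the carbon bearing the chlorophenyl ring to the alkyne end bearing hydrogen, and N2-C4 joins the terminal nitrogen to the alkyne carbon bearing the dimethoxymethyl group. The drawn product has a ring of five atoms: C4, C9, C3, N6 and N2. In that ring the triple bond C9-C4 has become a double bond, and C3-N6 drops to a single bond. C3 now has four neighbours: its hydrogen, the chlorophenyl ring, C9 and N6. The dimethoxymethyl group stays on C4, which is now bonded to N2.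

The saddle point and the minima on both sides were optimised at B3LYP-D3(BJ)/def2-SVP in the gas phase, and at that saddle point the reacting atoms form a ring of five atoms. Every other level here is a single point on those geometries. How high is the barrier at each level? What does the dispersion term do to it, and what does a change of basis set do? Unless something else is named, barriers are counted from the separated molecules and given in electronic energy, in the gas phase, at B3LYP-D3(BJ)/def2-SVP.

The dispersion term comes up for the geometry's own level. At B3LYP-D3(BJ)/def2-SVP, in electronic energy, the D3(BJ) dispersion term lowers the barrier, counted from the separated molecules, by 6.7 kcal/mol. With the basis set exchanged, from B3LYP-D3(BJ)/def2-SVP to B3LYP-D3(BJ)/6-31G(d)//B3LYP-D3(BJ)/def2-SVP the barrier, counted from the separated molecules, falls by 1.7 kcal/mol; both barriers are in electronic energy in the gas phase.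

Now the barriers themselves, in the same order of levels. The geometry's own level carries a barrier that comes to 11.4 kcal/mol above the separated molecules, in electronic energy at B3LYP-D3(BJ)/def2-SVP in the gas phase. The level with the dispersion term removed carries a barrier that comes to 18.1 kcal/mol above the separated molecules, in electronic energy at B3LYP/def2-SVP//B3LYP-D3(BJ)/def2-SVP in the gas phase. The level with the exchanged basis set carries a barrier that comes to 9.7 kcal/mol above the separated molecules, in electronic energy at B3LYP-D3(BJ)/6-31G(d)//B3LYP-D3(BJ)/def2-SVP in the gas phase. The last level has another functional and another basis set, and it carries a barrier that comes to 12.4 kcal/mol above the separated molecules, in electronic energy at PBE0-D3(BJ)/def2-TZVP//B3LYP-D3(BJ)/def2-SVP in the gas phase.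

What separates the two ends of the step at these levels? The geometry's own level gives a reaction energy of -51.4 kcal/mol between the separate, relaxed molecules of the two sides, in electronic energy at B3LYP-D3(BJ)/def2-SVP in the gas phase. Next stands a reaction energy of -44.8 kcal/mol between the separate, relaxed molecules of the two sides, in electronic energy at B3LYP/def2-SVP//B3LYP-D3(BJ)/def2-SVP in the gas phase. Then comes a reaction energy of -54.6 kcal/mol between the separate, relaxed molecules of the two sides, in electronic energy at B3LYP-D3(BJ)/6-31G(d)//B3LYP-D3(BJ)/def2-SVP in the gas phase. The closing level gives a reaction energy of -56.2 kcal/mol between the separate, relaxed molecules of the two sides, in electronic energy at PBE0-D3(BJ)/def2-TZVP//B3LYP-D3(BJ)/def2-SVP in the gas phase.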